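Let's open with the frontier orbitals of the two molecules in front of you: partner A is `[CH:2]#[C:3]C(C)=O`, which bears C2 and C3, and partner B is `C[S:6][OH:1]`, which bears O1, H1 and S6. Partner A has the HOMO of partner A at -7.4 eV at B3LYP-D3(BJ)/def2-SVP and the LUMO of partner A at -1.8 eV at B3LYP-D3(BJ)/def2-SVP. Partner B has the HOMO of partner B at -6.1 eV at B3LYP-D3(BJ)/def2-SVP and the LUMO of partner B at -0.1 eV at B3LYP-D3(BJ)/def2-SVP. Which partner gives electrons to which? Pair the orbitals across the two molecules and you get this comparison: the gap from the HOMO of partner B to the LUMO of partner A at B3LYP-D3(BJ)/def2-SVP, 4.3 eV, is smaller than the gap from the HOMO of partner A to the LUMO of partner B at B3LYP-D3(BJ)/def2-SVP, 7.4 eV. Keep that question open while you look at the whole change as drawn: `CC(=O)[C:3]#[CH:2].C[S:6][OH:1]>>CC(=O)[C:3](=[CH2:2])[S@@:6](C)=[O:1]`.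

The step drawn here, read from left to right, is a syn addition of a sulfenic acid to an alkyne over five centres, giving the vinyl sulfoxide.

Now follow the labels with me. Partner B brings S6 and H1, and O1 sits between them. H1 leaves O1 and ends up on C2, the terminal carbon of the triple bond. S6 ends up on C3, the inner carbon, which carries the acetyl group. So what do you have to account for? Two bonds form, C2-H1 and C3-S6, and one breaks, O1-H1. C2-C3 drops to a double bond, and O1-S6 rises to a double bond. Notice that both new bonds land on the two carbons of one triple bond, and that the methyl group on S6 and the carbonyl group on C3 stay in place as drawn.

Two questions follow from that drawing. Does the path pass through an intermediate? And where between the two ends does the saddle point lie?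

Take the intermediate first: the path runs in one stage. Next, the geometry. The bond that has to break begins with O1-H1 measuring 0.98 Å at the reactant end of the path. The saddle point shows lengths of 1.72 Å for C2-H1 and 2.32 Å for C3-S6 and 1.04 Å for O1-H1 at the transition state. The two new bonds end up as C2-H1 measuring 1.10 Å at the product end of the path and C3-S6 measuring 1.84 Å.

A convention comes in here: bond orders are Wiberg bond orders in the IAO basis and charges are IAO charges, at B3LYP-D3(BJ)/def2-SVP. So how far has each bond come? For the two bonds to H1, C2-H1 has covered 18% of the way to its product bond order at the transition state, and O1-H1 has covered 18% of the way to its product bond order. Indeed, along the path C2-H1 and O1-H1 change together. And the bond to sulfur? C3-S6 has covered 43% of the way to its product bond order at the transition state. Where does that place the saddle point? On average the three forming and breaking bonds stand at 27% of their change in bond order, and this is an early transition state.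

Back now to the electrons you left waiting. Which way have they gone by this point? Partner B has given up 0.24 e of charge at the transition state, and partner A has taken up 0.24 e of charge at the transition state. Look at the sulfur atom in particular: S6 carries 0.35 e on S6 at the reactant end of the path, and then 0.62 e on S6 at the transition state.

Only now ask about energy. How high is the climb? Note the convention: what follows is electronic energy at ωB97M-V/def2-TZVP on geometries from B3LYP-D3(BJ)/def2-SVP in the gas phase, with each barrier counted from the complex of the two partners, wherever nothing else is named. For this step the calculation gives an 11.9 kcal/mol barrier above the complex of the two partners, in electronic energy at ωB97M-V/def2-TZVP//B3LYP-D3(BJ)/def2-SVP in the gas phase. And where does the step end? The vinyl sulfoxide stands at a -29.2 kcal/mol reaction energy between the minima at the two ends of the path, in electronic energy at ωB97M-V/def2-TZVP//B3LYP-D3(BJ)/def2-SVP in the gas phase.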